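`CC(=O)/[CH:2]=[N+:4](/C)[O-:3].CCC[CH:1]=[CH2:7]>>CCC[C@@H:1]1[C@H:2](C(C)=O)[N:4](C)[O:3][CH2:7]1`

`CC(=O)/[CH:2]=[N+:4](/C)[O-:3].CC(=O)N[CH:1]=[CH2:7]>>CC(=O)N[C@@H:1]1[C@H:2](C(C)=O)[N:4](C)[O:3][CH2:7]1`

Each of the two reactions drawn here, read from left to right, is a 1,3-dipolar cycloaddition of a nitrone to an alkene.

One change separates the two drawings: the group on C1 is propyl in the propyl member and acetamido in the acetamido member. The dipole is the same nitrone in both: C2 and N4 joined by a double bond, N4 positive and bearing a methyl group, O3 negative and attached to N4, an acetyl group on C2. The partner is a terminal alkene, C1 double-bonded to C7, with C7 a methylene end. In the propyl member C1 holds a three-carbon chain; in the acetamido member C1 holds an amide nitrogen, and that nitrogen carries a hydrogen and an acetyl carbonyl. Either way the changed group stands directly on C1, an atom that takes a new bond. Two bonds form, the same pair in both reactions: C2-C1 and O3-C7. C2-N4 drops to a single bond, and so does C1-C7. No bond is drawn as breaking. The ring closes through C1, C2, N4, O3 and C7, so each product is an isoxazolidine, a saturated five-membered ring with a neutral N4 bonded to O3. Each product carries the acetyl group on C2, the methyl group on N4 and the changed group on C1.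

Both levels use one set of geometries, optimised at B3LYP-D3(BJ)/def2-SVP; every barrier below is an electronic energy in the gas phase; the zero of both barriers is the separated molecules; two barriers that lie 1.0 kcal/mol or less apart count as too close to call.

At B3LYP-D3(BJ)/def2-SVP the barrier is 9.9 kcal/mol for the propyl member and 10.4 kcal/mol for the acetamido member, a gap of 0.5 kcal/mol: too close to call.

For the propyl member the barrier at ωB97M-V/def2-TZVP is 14.4 kcal/mol, for the acetamido member it is 15.7 kcal/mol; between the two lies a gap of 1.3 kcal/mol, the propyl member being the lower.

The propyl member's barrier moves by +4.5 kcal/mol from B3LYP-D3(BJ)/def2-SVP to ωB97M-V/def2-TZVP, the acetamido member's by +5.3 kcal/mol; the acetamido member's barrier less the propyl member's makes a gap of +0.5 kcal/mol before the change and of +1.3 kcal/mol after, a move of 0.8 kcal/mol.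

Taking the counted pairs of the class together, 340 pairs of 432 reactions, the sizes of the moves have these medians: 5.3 kcal/mol for a barrier, 0.6 kcal/mol for a gap; for eight of ten gaps the move is 1.0 kcal/mol or less; taken over the 249 pairs whose gap is called at B3LYP-D3(BJ)/def2-SVP: the same order at ωB97M-V/def2-TZVP in 214, the other order in 1, too close to call in 34; this pair is among those counted.

When a further pair of the class is taken up, the gap at B3LYP-D3(BJ)/def2-SVP stands for the gap at ωB97M-V/def2-TZVP, give or take 1.0 kcal/mol in eight cases of ten; a barrier by itself moves by 5.3 kcal/mol in the median, at least twice as far as a gap (0.6 kcal/mol); what is counted is what the change of level does to a pair's gap, not the error of either level.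

Here the gap moves by 0.8 kcal/mol, which is within the allowance of 1.0 kcal/mol; the order of the two is too close to call at B3LYP-D3(BJ)/def2-SVP and called at ωB97M-V/def2-TZVP, with the propyl member the lower.

How often such an estimate holds was counted on some computed cases of the class; for further cases it may hold less often.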